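Look first at what is drawn. The quinone `O=C1C=C(Br)C(=O)[CH:7]=[CH:2]1` is a six-membered ring with two carbonyl groups. C2 and C7 are joined by a double bond, each carries one hydrogen, and each sits next to one of the ring carbonyls. The bromine stands on the other double bond of the ring, away from the reacting atoms. The partner is the peracid `C[C:8](=[O:9])[O:5][OH:6]`. Its terminal oxygen O6 carries H6 and is tied to O5, and O5 is tied to the carbonyl carbon C8, whose carbonyl oxygen is O9.

What has to happen? The products are `O=C1C=C(Br)C(=O)[C@@H:7]2[C@H:2]1[O:6]2` and `C[C:8]([OH:9])=[O:5]`. C2-O6 forms and C7-O6 forms, so a three-membered ring closes on the quinone. O6-O5 breaks, O6-H6 breaks, and H6-O9 forms, which leaves the acid.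

What would you expect from the structures alone? A forecaster reasoned that the alkene has to supply the electrons for this oxygen transfer. It thought that two neighbouring carbonyl groups and a bromine across the ring would leave the alkene poor in electrons, so that the barrier should be raised against that of a plain alkene. The forecaster argued that the alkene must take hold of O6 for the peroxide bond to let go, so C2-O6 should change before O6-O5. It expected the proton shift to trail both and to finish beyond the top. To the forecaster that delay should give the path two stages over one saddle point. The forecaster judged that the carbon-oxygen contacts would be somewhat product-like while the proton would still rest on O6, and it concluded that the transition state should be central.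

Now walk along the path with me. Two conventions come at the outset: barriers are counted from the complex of the two partners; unless something else is named they are given in electronic energy, in the gas phase, at B3LYP-D3(BJ)/def2-SVP, and bond orders are Wiberg bond orders in the IAO basis. Where do the atoms stand near the reactant end? Keep your eye on O6 and its four neighbours: at 3% of the stretch of the path in which the bonds change the electronic energy at B3LYP-D3(BJ)/def2-SVP in the gas phase is 11.1 kcal/mol above the complex of the two partners, with C2-O6 at 2.41 Å (bond order 0.05), C7-O6 at 2.43 Å (0.05), H6-O9 at 1.66 Å (0.13), O6-H6 at 1.00 Å (0.73), O6-O5 at 1.45 Å (0.94).

How high is the top? The calculation finds a barrier in electronic energy above the complex of the two partners at B3LYP-D3(BJ)/def2-SVP in the gas phase that comes to 27.7 kcal/mol. Right beside it belongs the second level, with a barrier in electronic energy above the complex of the two partners at ωB97M-V/def2-TZVP//B3LYP-D3(BJ)/def2-SVP in the gas phase that comes to 36.6 kcal/mol. Concerning the height, the blind forecast of 25.0 kcal/mol for the barrier in electronic energy above the complex of the two partners at B3LYP-D3(BJ)/def2-SVP in the gas phase was 2.7 kcal/mol too low.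

Where on the path is that top? In the computed path the transition state comes at 50% of the stretch of the path in which the bonds change. On its character, the blind forecast that the transition state would be central does not hold: judged by how far the bond changes have come, the transition state is early.

Do the two new ring bonds go their own ways? Here along the path C2-O6 and C7-O6 change together. And the proton? For its two bonds, along the path H6-O9 and O6-H6 change together. As for the peroxide bond against the ring bond, the blind forecast that C2-O6 would change before O6-O5 along the path stays open: the calculation does not settle it. The forecast that the path would run in two stages does not hold: the path has a single stage.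

Finally, go to the product end and look once more at the same five contacts around O6 and H6: at 98% of the stretch of the path in which the bonds change the electronic energy at B3LYP-D3(BJ)/def2-SVP in the gas phase is 16.3 kcal/mol below the complex of the two partners, with C2-O6 at 1.54 Å (bond order 0.86), C7-O6 at 1.58 Å (0.84), H6-O9 at 0.99 Å (0.73), O6-H6 at 1.62 Å (0.13), O6-O5 at 2.27 Å (0.03).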